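The tert-butoxy member: `CC(C)(C)O[C:1](=[CH2:3])[CH-:7][N+:9](C)=[CH2:8]>>CC(C)(C)O[C:1]1=[CH:7][N:9](C)[CH2:8][CH2:3]1`. The tert-butyl member: `CC(C)(C)[C:1](=[CH2:3])[CH-:7][N+:9](C)=[CH2:8]>>CC(C)(C)[C:1]1=[CH:7][N:9](C)[CH2:8][CH2:3]1`. One class holds both reactions shown: taken from left to right as drawn, either one is a 1,5-electrocyclisation of a C-vinyl azomethine ylide.

One change between the two structures: the group on C1 is a tert-butoxy group in the tert-butoxy member, bound through its oxygen, and a tert-butyl group in the tert-butyl member, bound through its central carbon. The rest of the drawing is the same for both members, so the bond changes get told once.

Left-hand side: an open chain. C1-C3 is a double bond with C3 as a methylene end. C7 bears one hydrogen and a formal negative charge. N9 bears a methyl group and a formal positive charge, and N9-C8 is a double bond to a second methylene end. C3, C1, C7, N9 and C8 are five atoms in a row, with C3 and C8 at the two ends.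

Right-hand side: a neutral five-membered ring of those same atoms. C8-C3 forms and closes it. C1-C3 drops to a single bond, N9-C8 drops to a single bond, and C7-C1 rises to a double bond.

The changed group sits directly on C1, an atom whose bonds change, on each side: on the left between C3 and C7 in the chain, on the right on the ring carbon double-bonded to C7.

The four reaction energies are computed at B3LYP-D3(BJ)/def2-SVP for the gas phase; for both members the reaction energy is taken between the reactant and the product, each at its lowest located minimum, right-hand side less left-hand side; which member has the lower, that is the more negative, reaction energy is said only for differences above 1.0 kcal/mol; reactants and products keep the structures optimised at B3LYP-D3(BJ)/def2-SVP, where their harmonic frequencies are computed as well; each free energy is that of ideal gases at 1 atm and 298.15 K.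

For the reaction energy in electronic energy the calculation returns -35.6 kcal/mol for the tert-butoxy member and -41.7 kcal/mol for the tert-butyl member; the tert-butyl member's reaction energy is the lower of the two, by 6.1 kcal/mol.

The reaction energies in free energy are -32.8 kcal/mol (the tert-butoxy member) and -39.1 kcal/mol (the tert-butyl member), so that the tert-butyl member lies 6.3 kcal/mol lower.

Run the tert-butyl member's reaction forwards and the tert-butoxy member's backwards, on paper: the energy of that exchange is the tert-butyl member's reaction energy less the tert-butoxy member's.

Between electronic energy and free energy the shifts in reaction energy are +2.8 kcal/mol for the tert-butoxy member, +2.6 kcal/mol for the tert-butyl member; the difference was -6.1 kcal/mol and becomes -6.3 kcal/mol: a change of 0.2 kcal/mol.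

In this class, where 154 pairs of 112 reactions are counted, a pair's difference changes by a median of 0.3 kcal/mol, against 2.7 kcal/mol for a reaction energy alone, both as sizes; in eight pairs out of ten the change is 0.8 kcal/mol or less; ranking is possible in electronic energy for 132 pairs: in free energy the ranking comes out the same in 125, opposite in none, too close to call in 7; this pair was itself counted for the class.

If a pair is a new one of this class, no correction is applied: the difference in electronic energy is taken over in free energy, and eight times out of ten that misses by 0.8 kcal/mol or less; the lower member stays the lower in 125 of 132 pairs that can be ranked; single reaction energies are shifted at least twice as much, 2.7 kcal/mol against 0.3 kcal/mol in the median; agreement between the two settings is counted; the accuracy of the harmonic treatment is a separate matter.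

This pair's own difference changes by 0.2 kcal/mol between the two settings, within the rule's 0.8 kcal/mol; the ranking is the same both times: the tert-butyl member lies lower in electronic energy and in free energy.

How often such an estimate holds was counted on some computed cases of the class; for further cases it may hold less often.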